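Which bonds have to be made and broken, named by their atom labels, in `C[C+]([CH:9]=[CH2:8])[C:2](C)=[CH2:3]>>CC1=[C:2](C)[CH2:3][CH2:8][CH+:9]1`? The step drawn here, read from left to right, is a 4 pi electrocyclic ring closure of a pentadienyl cation.

What is the reactant? It is an open chain of five carbons with a positive formal charge on its central carbon, which has no label. That carbon carries a methyl group and two arms. One arm is a vinyl group, with C9 as its inner carbon and C8 as its methylene end. The other arm starts at C2, which bears a methyl group and is double-bonded to the methylene end C3.

Which bonds change? C8-C3 forms, a new carbon-carbon single bond between the two methylene ends of the chain. C8-C9 drops to a single bond. C2-C3 drops to a single bond. No bond breaks outright: the chain keeps all its carbon-carbon links.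

What sits at the reacting atoms? C3 and C8 each bear two hydrogens and no other group. C9 bears one hydrogen. C2 bears its methyl group, and the central carbon next to it bears the other methyl group, so the two methyl groups stand on neighbouring carbons of the chain.

What is new in the product? A five-membered ring now contains C2, C3, C8, C9 and the unlabelled carbon. Its one double bond joins C2 to the unlabelled carbon, and each of these two carbons bears a methyl group. The positive formal charge stands on C9, which keeps its hydrogen.

Barriers from the reactant at its lowest located minimum, in electronic energy, in the gas phase, on geometries optimised at B3LYP-D3(BJ)/def2-SVP. This step's barrier is 4.6 kcal/mol at M06-2X/def2-TZVP and 3.5 kcal/mol at ωB97M-V/def2-TZVP: it moves by -1.1 kcal/mol. Its class, 188 steps computed alike, has a median of -1.2 kcal/mol for that change, with eight of ten from -1.7 kcal/mol to -0.8 kcal/mol: this step lies inside that span. What to allow for on a next step of this class computed alike: 0.5 kcal/mol around the barrier at M06-2X/def2-TZVP with the class's median added, as in eight of ten or more of these steps. This step's own sum, 3.4 kcal/mol, misses its barrier at ωB97M-V/def2-TZVP by 0.1 kcal/mol: within the allowance; with nothing added the two barriers lie 1.1 kcal/mol apart; this step is itself among the 188 steps counted.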